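Which bonds have to be made and broken in `C/[N+:2]([CH2-:8])=[CH:9]\C#N.C[C:4]#[C:3]CO>>C[N:2]1[CH2:8][C:3](CO)=[C:4](C)[C@@H:9]1C#N`? Two bonds form, C9-C4 and C8-C3, and none breaks. C4-C3, a triple bond on the left, drops to a double bond on the right.

The step drawn here, read from left to right, is a 1,3-dipolar cycloaddition of an azomethine ylide to an alkyne.

What are the two molecules? The azomethine ylide `[CH2-:8]/[N+:2](C)=[CH:9]/C#N` holds a chain of three reacting atoms: C8, N2 and C9. N2 stands in the middle and carries a formal positive charge. C8 is a methylene end with a formal negative charge, joined to N2 by a single bond, and a double bond joins N2 to C9. The alkyne `C[C:4]#[C:3]CO` is an open chain of four carbons with a hydroxyl group at one end, and its triple bond lies between C3 and C4.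

What does each reacting atom bear? N2 has a methyl group. C8 has two hydrogens. C9 has one hydrogen and a cyano group. C3 has a hydroxymethyl group and C4 a methyl group, and neither alkyne carbon has a hydrogen.

Which end of the ylide meets which end of the alkyne? C9, with its cyano group, bonds to C4, with its methyl group. C8 bonds to C3, with its hydroxymethyl group. The two substituted carbons C9 and C4 thus end up as neighbours, and the hydroxymethyl group ends up on the carbon next to the methylene carbon.

What does the new molecule look like? The ring of the product `C[C:4]1=[C:3](CO)[CH2:8][N:2](C)[C@H:9]1C#N` has five members, one nitrogen and four carbons. Going round it from the nitrogen, the atoms run N2, C8, C3, C4, C9 and back to N2. N2 now has three single bonds, to C8, to C9 and to its methyl group, and it bears no formal charge. C9 is a stereocentre, drawn as one configuration, with its hydrogen, its cyano group, N2 and C4 around it. The hydroxyl group stands outside the bonds that change.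

How far have C9-C4 and C8-C3 come at the saddle point of this step, on the path followed from there down to both ends?

A bond's progress is the share made of its change in Wiberg bond order from end to end of the path; the energies, electronic, in the gas phase, at B3LYP-D3(BJ)/def2-SVP, count from the complex of the two partners. This step's barrier is 7.4 kcal/mol and its reaction energy -65.1 kcal/mol. At the saddle point C9-C4 measures 2.50 Å (bond order 0.20) and C8-C3 measures 2.34 Å (bond order 0.25). The 123 steps of its class, computed alike, have a median of 21% for how far the two forming bonds have come at the saddle point, and eight of ten lie between 15% and 23%; here it is 22% on the mean: this step lies at the upper edge of that span. Halved at the median of their reaction energies, -67.2 kcal/mol, these steps show a median of 19% at the saddle points of the more downhill half and of 22% in the other half: in this class the bonds have come less far at the saddle points of the more downhill steps; this step is of the less downhill half. Its class beside two others computed alike, in the order of their median reaction energies; each gives that median and the median of how far the bonds have come at the saddle points: this step's own class, 123 steps: -67.2 kcal/mol, 21%; 299 steps of the kind a 1,3-dipolar cycloaddition of a sulfine (a thiocarbonyl oxide) to an alkene: -30.6 kcal/mol, 37%; 284 steps of the kind a four-electron ring opening of a 1-azetine: -6.2 kcal/mol, 46%. At the more reliable ωB97M-V/def2-TZVP the median reaction energy for the 1,3-dipolar cycloaddition of a sulfine to an alkene would be about -27 kcal/mol in place of -30.6 kcal/mol.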